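`C[C:6]1=[C:3](C2CC2)[C@@H:7]2CC[C@H:9]1[C:5]2=[O:1]`

Two bonds have to be broken, C7-C5 and C9-C5, and no new bond joins atoms that were apart in the reaction `C[C:6]1=[C:3](C2CC2)[C@@H:7]2CC[C@H:9]1[C:5]2=[O:1]>>C[C:6]1=[CH:9]CC[CH:7]=[C:3]1C1CC1.[C-:5]#[O+:1]`. The step drawn here, read from left to right, is a cheletropic loss of carbon monoxide from a cyclic ketone to a diene. The reactant `C[C:6]1=[C:3](C2CC2)[C@@H:7]2CC[C@H:9]1[C:5]2=[O:1]` is a bridged bicyclic ketone. Its carbonyl carbon C5, double-bonded to O1, forms a one-atom bridge between the bridgehead carbons C7 and C9, each of which carries one hydrogen. A second bridge between C7 and C9 consists of C3 and C6, which are joined by a double bond; C3 bears a cyclopropyl group and C6 bears a methyl group. C7 and C9 are drawn as stereocentres in the reactant. The product side holds two molecules. One is `C[C:6]1=[CH:9]CC[CH:7]=[C:3]1C1CC1`, a six-membered carbon ring with two double bonds, in which C7 and C9 are no longer stereocentres and are no longer linked through C5. The other is `[C-:5]#[O+:1]`, which contains C5 and O1 and is drawn with a formal negative charge on C5 and a formal positive charge on O1. In the ring, C7-C3 rises to a double bond and C6-C9 rises to a double bond, while C3-C6 drops to a single bond. In the departing molecule, C5-O1 rises to a triple bond. Both reaction energies are taken between the separate, relaxed molecules of the two sides, the reactant side's energy being taken off the product side's; the class is one in which one molecule becomes two; energies, geometries and harmonic frequencies alike come from B3LYP-D3(BJ)/def2-SVP, gas phase; free energies are for ideal gases at 298.15 K, each species at 1 atm. A correction of -14.6 kcal/mol leads from this step's reaction energy of 13.6 kcal/mol in electronic energy to -1.0 kcal/mol in free energy. One molecule ends as two, so vibration has turned into free motion: the entropy term alone comes to -12.0 kcal/mol; zero-point energy and thermal enthalpy make up the other -2.6 kcal/mol of the correction. Leaving the class aside and counting all 8,144 computed steps in which one molecule becomes two, none larger than 24 non-hydrogen atoms, the corrections centre on a median of -15.1 kcal/mol, with four in five between -17.1 kcal/mol and -13.3 kcal/mol; a step of an unknown class can go by this: take 15.1 kcal/mol off its electronic reaction energy, give or take 2.0 kcal/mol. That margin comes from the steps counted, most of which lose a small molecule, and does not hold for every class: many steps that split a molecule take off about 18 kcal/mol. -14.8 kcal/mol is the median correction of 454 counted steps of this one class; four in five of them lie from -15.3 kcal/mol to -14.1 kcal/mol; this step's own correction lies inside that range. The finer rule puts the reaction energy in free energy of a further step of the class at its electronic reaction energy less 14.8 kcal/mol, margin 0.7 kcal/mol, as far as that range reaches from the median; neither margin says how accurate a reaction energy is at this level: each measures the spread of the correction. On this step, by the count of molecules alone, 13.6 kcal/mol less 15.1 kcal/mol gives -1.5 kcal/mol, 0.5 kcal/mol from the computed -1.0 kcal/mol: inside the count's margin of 2.0 kcal/mol. The class's rule on this step: 13.6 kcal/mol less 14.8 kcal/mol gives -1.2 kcal/mol, 0.2 kcal/mol from the computed -1.0 kcal/mol, inside the class's margin of 0.7 kcal/mol; here the class's rule comes nearer.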